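In `[CH:8]#[N+:7][S-:5].CC(=O)[C:2]1=[CH:4]CCCC1>>CC(=O)[C@@:2]12CCCC[C@@H:4]1[CH:8]=[N:7][S:5]2`, an acetyl group sits on C2 of the alkene and a hydrogen on its neighbour C4, while in the other molecule C8 carries a hydrogen and S5 is the terminal atom. As drawn, from left to right, this step is a 1,3-dipolar cycloaddition of a nitrile sulfide to an alkene. The nitrile sulfide `[CH:8]#[N+:7][S-:5]` is a chain of three heavy atoms, C8, N7 and S5, with a triple bond between C8 and N7, a formal positive charge on N7 and a formal negative charge on S5. The alkene `CC(=O)[C:2]1=[CH:4]CCCC1` is a ketone whose double bond C4-C2 lies in a ring of carbon atoms. That ring has six members. The product `CC(=O)[C@@:2]12CCCC[C@@H:4]1[CH:8]=[N:7][S:5]2` is a bicycle, in which a new ring of five atoms, holding sulfur, nitrogen and three carbons, is fused to the six-membered carbocycle. C8-C4 and S5-C2 are the new bonds. C4-C2 drops to a single bond, and C8-N7, triple on the left, is a double bond on the right. No pair of atoms bonded on the left is unbonded on the right. N7 and S5 carry no formal charge in the product. There, C2 bears the acetyl group, S5 and two ring carbons, and C2 and C4 are drawn as stereocentres. By reaction energy is meant the difference between the separate, relaxed molecules of the two sides; electronic energies in the gas phase are used throughout; only the level of the energy changes: the geometries are those of B3LYP-D3(BJ)/def2-SVP. The reaction energy of this step is -42.7 kcal/mol at B3LYP-D3(BJ)/def2-SVP, -38.8 kcal/mol at B3LYP-D3(BJ)/def2-TZVP; that is a shift of +3.9 kcal/mol. For this class (792 counted steps), the shift has its median at +3.6 kcal/mol; +2.7 kcal/mol to +4.7 kcal/mol holds eight of ten; this step, one of those counted, lies inside that span. For a further step of this class, the class's rule gives its reaction energy at B3LYP-D3(BJ)/def2-TZVP as the one at B3LYP-D3(BJ)/def2-SVP plus 3.6 kcal/mol, give or take 1.1 kcal/mol, as far as that span reaches from the median; such a margin covers the move from one level to the other and says nothing of the error left at the second. On this step: -42.7 kcal/mol plus 3.6 kcal/mol gives -39.1 kcal/mol; the calculation at B3LYP-D3(BJ)/def2-TZVP has -38.8 kcal/mol; the difference, 0.3 kcal/mol, is inside the margin. B3LYP-D3(BJ)/def2-TZVP puts this step's reaction energy too high: on the same geometries ωB97M-V/def2-TZVP gives -49.7 kcal/mol.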